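The bonds to make can be read off the drawing `COC(=O)[c:1]1[cH:8][cH:5]o[cH:6]1.FC[CH:3]=[O:7]>>COC(=O)[C:1]1=[CH:8][C@@H:5]2O[C@H:6]1[C@@H:3](CF)[O:7]2`: C6-C3 and C5-O7 are the two new ones. The five-membered ring of `COC(=O)[c:1]1[cH:8][cH:5]o[cH:6]1` carries the ester group on C1, and C6 sits between C1 and the ring oxygen. C5 is the other carbon joined to that oxygen. The aldehyde `[O:7]=[CH:3]CF` brings C3, which carries the fluoromethyl group, and O7. C3 bonds to C6 and O7 bonds to C5. Nothing leaves: every atom of both partners ends up in `COC(=O)[C:1]1=[CH:8][C@@H:5]2O[C@H:6]1[C@@H:3](CF)[O:7]2`. What has to give way are the multiple bonds. C3-O7 drops to a single bond, C6-C1 and C8-C5 each drop to a single bond, and C1-C8 rises to a double bond. The step drawn here, read from left to right, is a hetero-Diels-Alder reaction of a diene with a heterodienophile.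

The saddle point and the minima on both sides were optimised at B3LYP-D3(BJ)/def2-SVP, and every other level here is a single point on those structures. At the saddle point the reacting atoms form a ring of six atoms, and the shape is exo. As a synthetic chemist I have three questions. How high is the pass between the two sides? Does the product lie above or below the starting pair? And how far do those two numbers differ from one level to the next?

To fix the ground rules, the level is B3LYP-D3(BJ)/def2-SVP in the gas phase, the energies are given in electronic energy and a barrier is counted from the separated molecules, unless something else is named. For the pass itself, the calculation finds a 19.5 kcal/mol barrier above the separated molecules, in electronic energy at B3LYP-D3(BJ)/def2-SVP in the gas phase. Read from left to right, the step has a reaction energy that comes to 2.0 kcal/mol between the separate, relaxed molecules of the two sides, in electronic energy at B3LYP-D3(BJ)/def2-SVP in the gas phase. At B3LYP-D3(BJ)/def2-SVP, in electronic energy, the D3(BJ) dispersion term lowers the barrier, counted from the separated molecules, by 6.4 kcal/mol.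

With that term removed, the same structures carry a 25.9 kcal/mol barrier above the separated molecules, in electronic energy at B3LYP/def2-SVP//B3LYP-D3(BJ)/def2-SVP in the gas phase. The two sides of the drawing then stand apart by a reaction energy that comes to 8.1 kcal/mol between the separate, relaxed molecules of the two sides, in electronic energy at B3LYP/def2-SVP//B3LYP-D3(BJ)/def2-SVP in the gas phase.

Next comes another functional, M06-2X/6-311+G(d,p). The pass now shows a 22.3 kcal/mol barrier above the separated molecules, in electronic energy at M06-2X/6-311+G(d,p)//B3LYP-D3(BJ)/def2-SVP in the gas phase. For the overall step there is a reaction energy that comes to -0.8 kcal/mol between the separate, relaxed molecules of the two sides, in electronic energy at M06-2X/6-311+G(d,p)//B3LYP-D3(BJ)/def2-SVP in the gas phase. Set against B3LYP-D3(BJ)/def2-SVP, M06-2X/6-311+G(d,p)//B3LYP-D3(BJ)/def2-SVP raises the barrier, counted from the separated molecules, by 2.8 kcal/mol; both barriers are in electronic energy in the gas phase.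

Now the same functional with another basis set, M06-2X/def2-TZVP. The saddle point here carries a 23.8 kcal/mol barrier above the separated molecules, in electronic energy at M06-2X/def2-TZVP//B3LYP-D3(BJ)/def2-SVP in the gas phase. The overall step comes with a reaction energy that comes to 0.5 kcal/mol between the separate, relaxed molecules of the two sides, in electronic energy at M06-2X/def2-TZVP//B3LYP-D3(BJ)/def2-SVP in the gas phase. Set against B3LYP-D3(BJ)/def2-SVP, M06-2X/def2-TZVP//B3LYP-D3(BJ)/def2-SVP raises the barrier, counted from the separated molecules, by 4.3 kcal/mol; both barriers are in electronic energy in the gas phase.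

One more functional remains to try on these structures. Its pass stands at a 23.4 kcal/mol barrier above the separated molecules, in electronic energy at ωB97X-D/6-311+G(d,p)//B3LYP-D3(BJ)/def2-SVP in the gas phase. Its overall step has a reaction energy that comes to 1.1 kcal/mol between the separate, relaxed molecules of the two sides, in electronic energy at ωB97X-D/6-311+G(d,p)//B3LYP-D3(BJ)/def2-SVP in the gas phase. Set against B3LYP-D3(BJ)/def2-SVP, ωB97X-D/6-311+G(d,p)//B3LYP-D3(BJ)/def2-SVP raises the barrier, counted from the separated molecules, by 3.9 kcal/mol; both barriers are in electronic energy in the gas phase.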